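The bonds to be made and broken, named by their atom labels, come straight off this drawing: `CC(=O)[N-:2]/[N+:7](C)=[N:4]/C.C[C:3](CC#N)=[CH2:9]>>CC(=O)[N:2]1[N:7](C)[N:4](C)[C@@:3](C)(CC#N)[CH2:9]1`. As drawn, from left to right, this step is a 1,3-dipolar cycloaddition of an azimine to an alkene.

On the left stands the azimine, an open chain of three nitrogens. N2 at one end carries the formal negative charge and an acetyl group. N7 in the middle carries the formal positive charge and a methyl group. N4 at the other end carries a methyl group and is double-bonded to N7. The second molecule is a nitrile with a terminal alkene: C9 is the methylene end of the double bond, and C3 at its other end carries a methyl group and a cyanomethyl group. On the right stands one neutral molecule with a five-membered ring of N2, N7, N4, C3 and C9. N4-C3 is a new bond, joining the methyl-bearing nitrogen end to the substituted alkene carbon. N2-C9 is a new bond, joining the acetyl-bearing nitrogen to the methylene end. N4-N7 drops to a single bond, and C3-C9 drops to a single bond. Each ring nitrogen now has three single bonds, and both formal charges are gone. C3 holds four different groups and is drawn with one configuration.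

Only the level of the energy changes: the geometries are those of B3LYP-D3(BJ)/def2-SVP; the energies are electronic, in the gas phase; a reaction energy is the difference between the separate, relaxed molecules of the two sides. This step's reaction energy reads -46.2 kcal/mol at M06-2X/def2-TZVP and -48.5 kcal/mol at ωB97M-V/def2-TZVP; the shift is -2.3 kcal/mol. In this class, with 232 steps counted, shifts run from -2.6 kcal/mol to -1.2 kcal/mol in eight cases of ten, with a median of -2.1 kcal/mol; this step, one of those counted, lies inside that span. For a further step of this class, its reaction energy at M06-2X/def2-TZVP less 2.1 kcal/mol stands for the one at ωB97M-V/def2-TZVP, with a margin of 0.9 kcal/mol (how far the span above reaches from its median); the margin tells how well the one level can stand in for the other in this class, not how accurate either is. For this step the rule yields -46.2 kcal/mol less 2.1 kcal/mol, that is -48.3 kcal/mol; the calculation at ωB97M-V/def2-TZVP has -48.5 kcal/mol, a gap of 0.2 kcal/mol, inside the margin.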